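`C[C:6](F)=[CH2:10].N#Cc1cccc([C:4](=[O:1])[O:2][OH:3])c1>>C[C@:6]1(F)[CH2:10][O:3]1.N#Cc1cccc([C:4]([OH:1])=[O:2])c1`

`C[C:6](C)=[CH2:10].N#Cc1cccc([C:4](=[O:1])[O:2][OH:3])c1>>C[C:6]1(C)[CH2:10][O:3]1.N#Cc1cccc([C:4]([OH:1])=[O:2])c1`

One class holds both reactions shown: taken from left to right as drawn, either one is an epoxidation of an alkene by a peracid (the Prilezhaev reaction).

The single change between the two structures is one group on C6: the fluoro member has a fluorine atom there, the methyl member a methyl group. On the left-hand side of each reaction stand two molecules. One is an alkene, in which C6 carries that group and a methyl group and is double-bonded to the methylene carbon C10. The other is the peracid, a benzene ring bearing a cyano group and a peroxy acid group made up of C4, O1, O2, O3 and H3. On the right-hand side stand an epoxide, whose three-membered ring consists of C6, C10 and O3, and a carboxylic acid, whose acid group holds C4, O1, O2 and H3. The right-hand side has three bonds that the left-hand side lacks: C10-O3, C6-O3 and H3-O1. Gone from the left-hand side are O3-H3 and O3-O2. C10-C6 drops to a single bond, O2-C4 rises to a double bond, and C4-O1 drops to a single bond. The changed group stands directly on an atom whose bonds change: on the left-hand side on C6 of the double bond, on the right-hand side on C6 of the ring.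

Either member's reaction energy is a difference between the separate, relaxed molecules of the two sides: right-hand side less left-hand side; at neither level is a structure relaxed again: reactants and products stand as optimised at B3LYP-D3(BJ)/def2-SVP; lower means further towards the negative; at 1.0 kcal/mol or less apart, two reaction energies are too close to call; the four reaction energies are electronic energies, computed for the gas phase.

The fluoro member has a reaction energy of -53.2 kcal/mol at B3LYP-D3(BJ)/def2-SVP, the methyl member one of -50.8 kcal/mol, so that the fluoro member lies 2.4 kcal/mol lower.

At B3LYP-D3(BJ)/def2-TZVP the fluoro member shows a reaction energy of -50.0 kcal/mol, the methyl member one of -48.0 kcal/mol, so that the fluoro member lies 2.0 kcal/mol lower.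

Run the methyl member's reaction forwards and the fluoro member's backwards, on paper: the energy of that exchange is the methyl member's reaction energy less the fluoro member's.

On going from B3LYP-D3(BJ)/def2-SVP to B3LYP-D3(BJ)/def2-TZVP the reaction energy of the fluoro member shifts by +3.2 kcal/mol, the one of the methyl member by +2.8 kcal/mol: the difference goes from +2.4 kcal/mol to +2.0 kcal/mol, a change of 0.4 kcal/mol.

In this class, where 570 pairs of 412 reactions are counted, a pair's difference changes by a median of 0.2 kcal/mol, against 2.9 kcal/mol for a reaction energy alone, both as sizes; in eight pairs out of ten the change is 0.5 kcal/mol or less; a lower member is named at B3LYP-D3(BJ)/def2-SVP in 314 pairs; at B3LYP-D3(BJ)/def2-TZVP that member stays lower in 302, gives way in none, and the call is too close in 12; this pair was itself counted.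

Looking ahead to the next pair of this class, take the difference at B3LYP-D3(BJ)/def2-TZVP to be its value at B3LYP-D3(BJ)/def2-SVP: within 0.5 kcal/mol of that value eight times out of ten; of the 314 ranked pairs the ranking survives in 302; the 0.2 kcal/mol of a difference compares with 2.9 kcal/mol for a reaction energy on its own: at least double; the accuracy of either level is not what these counts test.

This pair: a change of 0.4 kcal/mol in the difference, within the 0.5 kcal/mol that covers eight pairs in ten; and the fluoro member keeps the lower reaction energy from B3LYP-D3(BJ)/def2-SVP to B3LYP-D3(BJ)/def2-TZVP.

How often such an estimate holds was counted on some computed cases of the class; for further cases it may hold less often.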